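`c1[n:9][n:2]2[c:7](-[c:3]3[cH:6]ncc[c:1]3[CH3:4])[cH:10]ccc2c1-c1ccccc1`

Start with the rings: a phenyl ring hangs off the five-membered half of a fused bicycle, the bridgehead nitrogen N2 sits at the fusion, and the six-membered half carries a methyl-bearing pyridine ring through a single bond at C7. Here is the whole thing: `c1[n:9][n:2]2[c:7](-[c:3]3[cH:6]ncc[c:1]3[CH3:4])[cH:10]ccc2c1-c1ccccc1`. The moving part is C3-C7: the pyridine ring turns about this bond against the bicycle. No bond forms or breaks: this is the passage of two linked aromatic rings through one plane. Next to the axis, N2 belongs to a fused ring, C10 bears a hydrogen, C1 bears a methyl group and C6 bears a hydrogen. A neural network potential named OrbMol v2 gave both energies and geometries. In the flat form C1 lines up with C10, and C6 with N2.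

Working blind from the drawing, the forecaster treated this as a biaryl with a methyl beside the axis, though a roomier one, as the bridgehead nitrogen carries no hydrogen. At the start, the forecaster reasoned, the methyl pushed the rings well out of plane but short of a right angle, leaving some conjugation alive, while the C6 hydrogen, made somewhat acidic by the ring nitrogen beside it, leaned toward N9. In the flat form the forecaster saw the main cost in the methyl pressing on the C10 hydrogen, splaying the angles at C1, C3 and C7 and perhaps puckering the saddle a little out of plane. The other edge looked mild to the forecaster, with the C6 hydrogen slipping past N2 and N9 in a tight contact, helped by attraction from the N9 lone pair. Regained conjugation between the electron-rich bicycle and the electron-poor pyridine seemed a further help. The forecaster took the usual price of a methyl-hydrogen clash as a starting point and trimmed it for the friendly edge.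

Now the calculated geometries, point by point. The twist about C3-C7 is about 65° before the turn, 0° at the saddle and about 65° after the turn. The guess for the twist at the start, 60°, lay about 5° too narrow. The potential approximates ωB97M-V in def2-TZVPD. The dihedral angle C1-C3-C7-N2 is 180° at the saddle point. On the edge where C1 faces C10, the closest contact at the transition state is H4···H10 at 1.91 Å. Where C6 passes N2, the nearest approach is H6···N9 at 1.98 Å. The frame around the axis comes next. At the transition state C3-C7 comes to 1.50 Å; it is 1.48 Å before the turn and 1.48 Å after the turn. At the transition state the angle C6-C3-C7 comes to 121°; it is 119° before the turn and 119° after the turn.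

What does the turn cost? Barriers count from the starting minimum, as gas-phase electronic energy. The calculated turn carries a 13.6 kcal/mol barrier. The path was followed from one starting conformer. The step ends 2.0 kcal/mol above its start, which leaves 11.6 kcal/mol for the reverse step. For the barrier the forecast came to 5.5 kcal/mol, 8.1 kcal/mol too low. Only this passage was computed, not the one that brings C1 past N2.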